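The drawing puts a silyl group and a propanoyl group on neighbouring carbons of a five-membered ring: `CCC(=O)[C:8]1=[CH:5][CH:4]=[CH:9][C@H:6]1[SiH3:7]>>CCC(=O)[C@:8]1([SiH3:7])[CH:5]=[CH:4][CH:9]=[CH:6]1`. The step drawn here, read from left to right, is a [1,5]-sigmatropic shift of a silyl group around a cyclopentadiene ring.

Start with the reactant. C6 is the one saturated carbon of the ring: it carries the silyl group, through the silicon Si7, and one hydrogen. The silicon bears three hydrogens besides its bond to C6. The neighbouring ring carbon C8 carries the propanoyl group, whose carbonyl carbon is bonded straight to C8, and C8 has no hydrogen. From C8 the ring runs on through C5, C4 and C9 and back to C6, and each of those three carbons bears one hydrogen. The ring double bonds are C8-C5 and C4-C9, joined by the single bond C5-C4, so the ketone side chain stands on one end of the diene.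

At silicon, one bond breaks and one forms. Si7-C6 breaks and the new bond Si7-C8 forms, so the silyl group passes to the neighbouring ring carbon. The double bonds of the ring change places as well: C8-C5 drops to a single bond, C4-C9 drops to a single bond, C5-C4 rises to a double bond and C6-C9 rises to a double bond. The bond between the two carbons that exchange the silicon is single on both sides as drawn. None of the bonds that change lies inside the propanoyl group, and the ring stays five-membered.

In the product, C8 is a quaternary ring carbon bearing both the silyl group and the propanoyl group, while C6 keeps its hydrogen and now belongs to the diene.

Electronic energies in the gas phase, barriers from the reactant at its lowest located minimum; both levels on geometries from B3LYP-D3(BJ)/def2-SVP. The barrier of this step: 16.8 kcal/mol at B3LYP-D3(BJ)/def2-SVP; 16.1 kcal/mol at B3LYP-D3(BJ)/def2-TZVP; the move, -0.7 kcal/mol. The 212 steps of its class computed alike show -0.1 kcal/mol in the median for that change, eight of ten between -0.5 kcal/mol and +0.3 kcal/mol: this step lies under the lower end of that span. A small median move, -0.1 kcal/mol: on a next step of this class computed alike allow for 0.4 kcal/mol around the barrier at B3LYP-D3(BJ)/def2-SVP with the median added: so near the sum came to the barrier at B3LYP-D3(BJ)/def2-TZVP in eight of ten or more of these steps. For this step the sum is 16.7 kcal/mol and the barrier at B3LYP-D3(BJ)/def2-TZVP 16.1 kcal/mol: 0.6 kcal/mol apart, outside the allowance.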